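How high is the barrier for each of the two ways in which `N#CCN=[N+]=[N-]` can add across the double bond of `C=CNC(C)=O`?

In the azide `N#CC[N:6]=[N+:5]=[N-:8]` the cyanomethyl group sits on N6, N5 is the central nitrogen and N8 is the terminal nitrogen, which carries no substituent. The cyano group is joined to N6 through a methylene carbon. In the alkene `CC(=O)N[CH:2]=[CH2:7]` the acetamido group sits on C2 through its amide nitrogen, and the carbonyl carbon is bonded to that nitrogen. C7 is a plain methylene end.

The two ends of the azide chain bond to the two alkene carbons, and the reacting atoms form a ring of five atoms at the transition state of either path. Two orientations are open. On the substituted carbon at substituted nitrogen path, N6-C2 forms and N8-C7 forms, giving `CC(=O)N[C@@H:2]1[CH2:7][N:8]=[N:5][N:6]1CC#N`. On the substituted carbon at terminal nitrogen path, N6-C7 forms and N8-C2 forms, giving `CC(=O)N[C@@H:2]1[CH2:7][N:6](CC#N)[N:5]=[N:8]1`. In both products N6-N5 drops to a single bond and C2-C7 drops to a single bond. Each product ring holds three nitrogens and two carbons, with N5 between N6 and N8. One product has the two groups on adjacent ring atoms, C2 and N6, and in the other product C7 lies between them.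

The forecaster reasoned that the lone pair of the acetamido nitrogen would flow into the double bond. It reasoned that C7 would then be the nucleophilic end and C2 the positive end. The forecaster thought that the cyanomethyl group would leave the azide somewhat electron-poor. It reasoned that the donor orbital of the alkene and the acceptor orbital of the azide would govern the pairing. The forecaster thought that N8 would be the electrophilic end of the azide and that N6 would close onto the electrophilic carbon. The forecaster reasoned that matching these ends would join C7 to N8 and C2 to N6. The forecaster argued that the other orientation would mismatch the partial charges and would profit less from the acetamido donation. The forecaster expected that the substituted carbon at substituted nitrogen path would have the lower barrier, and that a clear gap would separate it from the other path.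

Barriers are counted from the separated molecules; unless something else is named they are given in electronic energy, in the gas phase, at ωB97M-V/def2-TZVP//B3LYP-D3(BJ)/def2-SVP. As to the order of the two barriers, the blind forecast that the substituted carbon at substituted nitrogen path would have the lower barrier holds: the barrier in electronic energy above the separated molecules at ωB97M-V/def2-TZVP//B3LYP-D3(BJ)/def2-SVP in the gas phase on the substituted carbon at terminal nitrogen path, 19.1 kcal/mol, is higher than that on the substituted carbon at substituted nitrogen path, 13.1 kcal/mol. The blind forecast of 4.0 kcal/mol for the gap by which the substituted carbon at substituted nitrogen path would lie below the other, both barriers taken in electronic energy above the separated molecules at ωB97M-V/def2-TZVP//B3LYP-D3(BJ)/def2-SVP in the gas phase, came out 2.0 kcal/mol too small, which counts as a hit.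

The substituted carbon at substituted nitrogen path is favoured over the substituted carbon at terminal nitrogen path, of the paths computed, and the barrier in electronic energy above the separated molecules at ωB97M-V/def2-TZVP//B3LYP-D3(BJ)/def2-SVP in the gas phase of the substituted carbon at terminal nitrogen path lies 6.0 kcal/mol above that of the substituted carbon at substituted nitrogen path.

How far have the new bonds come at each transition state? By bond order is meant the Wiberg bond order in the IAO basis, at B3LYP-D3(BJ)/def2-SVP. N6-C2 has covered 27% of the way to its product bond order at the transition state of the substituted carbon at substituted nitrogen path, and N8-C7 has covered 41% of the way to its product bond order. Across that pair, the two forming bonds have made 34% of their change in bond order on average. Turning to the bonds of the substituted carbon at terminal nitrogen path, N6-C7 has covered 39% of the way to its product bond order at the transition state of the substituted carbon at terminal nitrogen path, and N8-C2 has covered 34% of the way to its product bond order. N6-C7 and N8-C2 are about equally far along at the transition state of the substituted carbon at terminal nitrogen path. The transition state is early in both paths. Set side by side, the mean share of their change in bond order that the two forming bonds have made at the transition state of the substituted carbon at substituted nitrogen path, 34%, and that at the transition state of the substituted carbon at terminal nitrogen path, 37%, are about the same.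

The balance between the two forming bonds is a separate question, and synchronicity is its measure. The synchronicity at the transition state of the substituted carbon at terminal nitrogen path, 0.93, is larger than that at the transition state of the substituted carbon at substituted nitrogen path, 0.79.

The two products come next, each taken against the separated starting molecules: the reaction energy in electronic energy between the separate, relaxed molecules of the two sides at ωB97M-V/def2-TZVP//B3LYP-D3(BJ)/def2-SVP in the gas phase on the substituted carbon at terminal nitrogen path, -31.7 kcal/mol, is higher than that on the substituted carbon at substituted nitrogen path, -36.0 kcal/mol. A last comparison takes the barriers at the geometry's own level: the barrier in electronic energy above the separated molecules at B3LYP-D3(BJ)/def2-SVP in the gas phase on the substituted carbon at substituted nitrogen path, 6.0 kcal/mol, is lower than that on the substituted carbon at terminal nitrogen path, 12.8 kcal/mol.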